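`F[C:6]([CH:4]=[CH2:2])=[CH2:9].O=C/[CH:5]=[CH:3]/C(F)(F)F`

Two bonds have to be made: C2-C3 forms and C9-C5 forms. They join the two methylene ends of `F[C:6]([CH:4]=[CH2:2])=[CH2:9]` to the two alkene carbons of `O=C/[CH:5]=[CH:3]/C(F)(F)F`. No bond of the drawn structures breaks outright.

What happens to the double bonds? C2-C4 drops to a single bond, C6-C9 drops to a single bond, and C3-C5 drops to a single bond. Between them, C4-C6 rises to a double bond. The fluorine stays on C6, the aldehyde group on C5 and the trifluoromethyl group on C3, and the product is `O=C[C@H:5]1[CH2:9][C:6](F)=[CH:4][CH2:2][C@@H:3]1C(F)(F)F`, a ring of six carbons as drawn.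

What does the saddle point look like? The reacting atoms form a ring of six atoms there, the approach is endo, and the four-carbon chain from C2 to C9 is s-cis. This saddle point and the minima on both sides of it were optimised at B3LYP-D3(BJ)/def2-SVP in the gas phase. Every other level named below is a single point on those geometries.

How high is the barrier, and how does its value depend on the level that is asked? A convention comes before any energy: barriers are counted from the separated molecules; unless something else is named they are given in electronic energy, in the gas phase, at B3LYP-D3(BJ)/def2-SVP.

The geometry's own level gives a barrier of 7.5 kcal/mol in electronic energy above the separated molecules at B3LYP-D3(BJ)/def2-SVP in the gas phase.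

What do the other three levels say of the same step? One of them returns a barrier of 18.0 kcal/mol in electronic energy above the separated molecules at B3LYP/def2-SVP//B3LYP-D3(BJ)/def2-SVP in the gas phase. Then comes a barrier of 14.9 kcal/mol in electronic energy above the separated molecules at ωB97M-V/def2-TZVP//B3LYP-D3(BJ)/def2-SVP in the gas phase. The remaining single point yields a barrier of 16.4 kcal/mol in electronic energy above the separated molecules at ωB97X-D/def2-TZVP//B3LYP-D3(BJ)/def2-SVP in the gas phase.

What does the step release? At the geometry's own level the calculation finds a -49.3 kcal/mol reaction energy in electronic energy between the separate, relaxed molecules of the two sides at B3LYP-D3(BJ)/def2-SVP in the gas phase. The three single points give, in the same order of levels, a -40.0 kcal/mol reaction energy in electronic energy between the separate, relaxed molecules of the two sides at B3LYP/def2-SVP//B3LYP-D3(BJ)/def2-SVP in the gas phase, a -49.4 kcal/mol reaction energy in electronic energy between the separate, relaxed molecules of the two sides at ωB97M-V/def2-TZVP//B3LYP-D3(BJ)/def2-SVP in the gas phase and a -48.0 kcal/mol reaction energy in electronic energy between the separate, relaxed molecules of the two sides at ωB97X-D/def2-TZVP//B3LYP-D3(BJ)/def2-SVP in the gas phase.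

How large is each shift of the barrier against the geometry's own level? Going from B3LYP-D3(BJ)/def2-SVP to B3LYP/def2-SVP//B3LYP-D3(BJ)/def2-SVP, in electronic energy in the gas phase, raises the barrier, counted from the separated molecules, by 10.5 kcal/mol. Going from B3LYP-D3(BJ)/def2-SVP to ωB97M-V/def2-TZVP//B3LYP-D3(BJ)/def2-SVP, in electronic energy in the gas phase, raises the barrier, counted from the separated molecules, by 7.4 kcal/mol. Going from B3LYP-D3(BJ)/def2-SVP to ωB97X-D/def2-TZVP//B3LYP-D3(BJ)/def2-SVP, in electronic energy in the gas phase, raises the barrier, counted from the separated molecules, by 8.9 kcal/mol.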